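Which bonds have to be made and broken in `O=[C:2]1[CH2:1][CH:7]=[C:9]1C(F)(F)F>>O=[C:2]=[C:9](C(F)(F)F)[CH:7]=[CH2:1]`? Keep your eye on C2-C1, C2-C9, C7-C1 and C9-C7. As drawn, from left to right, this step is an electrocyclic ring opening of a cyclobutenone to a vinylketene.

What do you have on the left? A ring of four carbon atoms: C1, C2, C7 and C9. Walk around it with me. C2 is the carbonyl carbon: it carries a double bond to the oxygen and single bonds to C1 and C9. C1 is a methylene carbon with two hydrogens, joined to C2 and C7. C7 carries one hydrogen. C9 carries the trifluoromethyl group and no hydrogen, and the one carbon-carbon double bond of the ring is C9-C7. The carbon with the trifluoromethyl group therefore stands next to the carbonyl carbon, and the methylene carbon stands on the other side of the carbonyl carbon, next to C7.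

What has to happen to these bonds? C2-C1 breaks, and it is the one bond of the step that is lost. No bond forms between atoms that were apart. C9-C7 drops to a single bond. C7-C1 rises to a double bond. C2-C9 rises to a double bond.

And what stands on the right? An open chain, with no ring left. C2 now sits between two double bonds, one to the oxygen and one to C9, and bears no other atom. C9 bears the trifluoromethyl group and C7. C7 keeps its hydrogen, and C1, with its two hydrogens, is a methylene end on the new double bond to C7.

Barriers from the reactant at its lowest located minimum, in electronic energy, in the gas phase, on geometries optimised at B3LYP-D3(BJ)/def2-SVP.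

At B3LYP-D3(BJ)/def2-SVP this step's barrier is 25.0 kcal/mol, at B3LYP-D3(BJ)/def2-TZVP 24.0 kcal/mol: a move by -1.0 kcal/mol.

The 578 steps of its class computed alike show -1.3 kcal/mol in the median for that change, eight of ten between -2.1 kcal/mol and -0.7 kcal/mol: this step lies inside that span.

A next step of this class computed alike: its barrier at B3LYP-D3(BJ)/def2-SVP plus the class's median, give or take 0.8 kcal/mol, is what to expect at B3LYP-D3(BJ)/def2-TZVP: it held in eight of ten or more of these steps.

Tried on this step: 23.7 kcal/mol expected, 24.0 kcal/mol found at B3LYP-D3(BJ)/def2-TZVP: off by 0.3 kcal/mol, inside the allowance.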